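Question: how high is the barrier, and what does the transition state look like, when `[CH2:2]=[CH:9]C` hands two hydrogen atoms to `N[C:5](N)=[N:1]O` to give `C#CC` and `NC(N)NO`?

The forecaster's first thought on seeing the structures was about the balance of the two sides. The forecaster reasoned that turning an alkene into an alkyne would cost more than saturating a carbon-nitrogen double bond would give back. It thought that the two amino groups and the hydroxyl group of the acceptor would help the saturated carbon only somewhat, and that the methyl group would help the alkyne only slightly. The products were therefore expected to lie above the reactants. On that ground the forecaster expected a late transition state that should look like the products. For the bond lengths the forecaster argued from the surroundings of the atoms. It reasoned that C5 carries two amino groups and receives its hydrogen from an internal vinylic carbon, so that H9-C5 should still be rather long at the transition state. The forecaster thought that C2-H2 should by contrast be stretched a good deal, since it would break at an open terminal carbon and hand its hydrogen to an electronegative nitrogen. For the barrier the forecaster concluded that a double hydrogen transfer through a cyclic arrangement, set against the cost of making an alkyne, should call for a high value.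

The drawn structures fix the bookkeeping. In the labelled reaction `N[C:5](N)=[N:1]O.C[CH:9]=[CH2:2]>>C[C:9]#[CH:2].N[CH:5](N)[NH:1]O`, H9 sits on C9 and H2 on C2 in the reactant propene. In the products the former H9 sits on C5 and the former H2 on N1. Two bonds form, H9-C5 and H2-N1. Two bonds break, C9-H9 and C2-H2. The drawn double bond C9-C2 is a triple bond in the product, and the drawn double bond C5-N1 drops to a single bond. At the saddle point the reacting atoms form a ring of six atoms.

The RGD1 data set gives the saddle point and the energies: electronic energies at B3LYP-D3/TZVP in the gas phase, each side as the set optimised it, each molecule on its own. Ours, on the set's geometries, are the bond orders (Wiberg, IAO basis) and the IAO charges, at B3LYP-D3(BJ)/def2-SVP. The set assigned the saddle point to this reaction with a trained classifier, and it reports no path followed from it at a DFT level.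

The geometry of the ring comes next, beginning with the hydrogen that goes to carbon. The optimised saddle point has an H9-C5 distance of 1.31 Å at the transition state, and the forecast of 1.45 Å for H9-C5 is 0.14 Å longer than the calculated value and counts as a hit. The same hydrogen is held from its other side with a C9-H9 distance of 1.37 Å. The second hydrogen lies between C2 and N1, and the calculation finds a C2-H2 distance of 1.55 Å. The forecast of 1.42 Å for C2-H2 is 0.13 Å shorter than the calculated value and counts as a hit. On the nitrogen side of that hydrogen stands an H2-N1 distance of 1.18 Å.

The bond orders say how much of each change is made in this one picture. For the hydrogen between the two carbons, H9-C5 has made 54% of its change in bond order, and C9-H9 has made 55% of its change in bond order. For the hydrogen between carbon and nitrogen, C2-H2 has made 69% of its change in bond order, and H2-N1 has made 67% of its change in bond order. The two bonds of the ring that only change their order show C9-C2 with a bond order of 2.31 and C5-N1 with a bond order of 1.17. Over the whole ring, the four forming and breaking bonds have made 61% of their change in bond order on average. On the position of the saddle point between the two sides: the blind forecast that the transition state would be late holds: the saddle point is late.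

The energies close the answer. Between the two sides the data set has a 38.5 kcal/mol reaction energy. The way back from propyne and the saturated acceptor meets a reverse barrier above the separate products that comes to 39.3 kcal/mol. In the forward direction the computed result is a barrier of 77.7 kcal/mol above the separate reactants; the blind forecast of 55.0 kcal/mol for the barrier lies 22.7 kcal/mol under the calculated value.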